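A: In `C=[C:7](C(=O)O)/[C:5](=[CH:1]/N)[NH2:3]>>C=[C:7](C(=O)O)[CH:1](N)[C-:5]=[NH2+:3]`, which bonds have to be made and broken, and how far is the barrier of this step corrected?

B: The bond to be made is C7-C1, and the bond to be broken is C5-C7. The steps of one class all share one pattern of changing bonds between the same elements; in this step a carbon-carbon bond forms, a carbon-carbon bond breaks, a carbon-nitrogen single bond becomes a double bond and a carbon-carbon double bond becomes a single bond; the members are steps that start from one molecule, taken from a public data set and computed anew. Membership goes by the changing bonds and by which of them share an atom, not by what else the molecule bears; the largest member has 10 non-hydrogen atoms. Look at the reactant next. It has two carbon-carbon double bonds joined through C5-C7: one runs from C7 to a methylene end, the other from C5 to C1. C7 also bears a carboxylic acid group, C5 bears the amino group of N3, and C1 bears one hydrogen and a second amino group. C7 and C1 are both neighbours of C5 in the reactant, so the new bond joins two atoms that already share a partner. C5-C1 drops to a single bond, and C5-N3 rises to a double bond. At the saddle point C1, C5 and C7 form a ring of three atoms, and N3 lies outside it. In the product, C1 has four partners: C7, C5, the second amino group and its hydrogen. C5 is bonded to C1 and N3 alone and has a formal negative charge, while N3, with two hydrogens, has a formal positive charge. In this class one molecule passes through the saddle point; level, geometries and harmonic frequencies: B3LYP-D3(BJ)/def2-SVP, gas phase; both barriers count from the minimum at the reactant end of the path. The zero-point energy is the vibrational energy left at absolute zero; the saddle point's share less the starting point's is added to the electronic barrier. This step's barrier goes from 61.7 kcal/mol in electronic energy to 59.3 kcal/mol with zero-point energy: by -2.4 kcal/mol. The class is counted over 110 steps: their median correction is -2.0 kcal/mol, and four in five of them fall between -2.6 kcal/mol and -1.6 kcal/mol; the step told here lies inside that range. A margin of 0.6 kcal/mol around the electronic barrier less 2.0 kcal/mol took in at least four in five of these steps: keep it for a further step. On this step the rule predicts 59.7 kcal/mol, the calculation finds 59.3 kcal/mol, 0.4 kcal/mol away, inside the margin.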